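How far along its path does the saddle point lie when this bicyclic lactone gives up carbon dioxide, and does this step go with the others of its class?

Let us begin at the reactant end of the path, where no bond has started to change and every atom sits as drawn: `COC(=O)[C:5]1=[CH:2][C@H:1]2C[C@@H](c3ccoc3)[C@@H:7]1[O:8][C:4]2=O>>COC(=O)[C:5]1=[CH:7][C@H](c2ccoc2)C[CH:1]=[CH:2]1.O=[C:4]=[O:8]`. The step drawn here, read from left to right, is a retro-Diels-Alder loss of carbon dioxide from the bicyclic adduct of a 2-pyrone and an alkene.

Walk round the reactant atom by atom. C1 and C7 are the two bridgehead carbons, and each carries one hydrogen. Three bridges join them. One runs through C2 and C5, which share a carbon-carbon double bond. Another runs through a methylene carbon, bonded to C1, and a carbon that carries a furan ring, bonded to C7. The third is the lactone bridge: C1 is bonded to the carbonyl carbon C4, C4 to the ring oxygen O8, and O8 to C7. The six carbons C1, C2, C5, C7, the furan-bearing carbon and the methylene carbon make a six-membered carbocycle. The atoms C1, C4, O8, C7, C5 and C2 make a six-membered lactone ring.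

Now look at what stands on the atoms that react. C5 carries the methyl ester group and is bonded to C7, the bridgehead that holds O8. C2 carries one hydrogen and is bonded to C1, the bridgehead that holds C4. C4 carries its carbonyl oxygen.

Two bonds break: C1-C4 breaks, and C7-O8 breaks. Nothing new joins two atoms that were apart. The atoms C4 and O8 leave with the carbonyl oxygen as carbon dioxide, and in that molecule O8-C4 rises to a double bond.

The other product keeps the six-membered carbocycle, which now holds two carbon-carbon double bonds. In it, C1-C2 rises to a double bond, C5-C7 rises to a double bond, and C2-C5 drops to a single bond. The four carbons C7, C5, C2 and C1 then form a conjugated diene, with the methyl ester group on C5, an inner carbon of that diene. The furan-bearing carbon stands beside C7, and the methylene carbon stands beside C1.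

Counted from the minimum at the reactant end of the path, the energies are electronic, at B3LYP-D3(BJ)/def2-SVP in the gas phase; how far a bond has come is measured by the share made of its change in Wiberg bond order from end to end of the path. 32.8 kcal/mol is the barrier, -6.6 kcal/mol the reaction energy. The saddle point has C1-C4 at 1.83 Å (bond order 0.55) and C7-O8 at 2.16 Å (bond order 0.28). On the mean the two breaking bonds have come 56% of their way at the saddle point; the 246 steps of its class computed alike show a median of 54%, eight of ten between 53% and 55%: this step lies at the upper edge of that span, within a point of its end. Of these steps the half with a reaction energy of -9.5 kcal/mol or under has its saddle points at a median of 54%, the other half at 54%: within a point of each other: in this class the two halves do not part; this step is of the less downhill half. Three classes, computed alike and ordered by their median reaction energies, each with that median and, behind it, the median of how far the bonds have come at its saddle points: 292 steps of the kind a [4+2] cycloaddition of an alpha-oxoketene with an alkyne to a 4H-pyran-4-one: -58.4 kcal/mol, 24%; this step's own class, 246 steps: -9.5 kcal/mol, 54%; 184 steps of the kind a [1,5]-sigmatropic shift of an acyl group around a cyclopentadiene ring: -2.7 kcal/mol, 49%. Over the steps of this step's class the bond in C1-C4's place is the further along at the saddle point in 0 of every 100, the one in C7-O8's place in 100; in 0 the two are level or no call can be made; in this step C7-O8 is the further along. Eight of ten or more of the steps of this step's class keep within one point of its median; allow for as much on a next step of the class.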